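`CC/[N:5]=[N+:1](/C)[O-:8].[CH2:6]=[CH2:7]`

N5 carries an ethyl group, and N1, its double-bonded neighbour, carries a methyl group and the oxygen O8. N1 bears the formal positive charge and O8 the formal negative one. On the other side, C6 and C7 of ethylene carry nothing but hydrogen.

Which bonds must change? N5-C6 forms and O8-C7 forms, so the chain of N5, N1 and O8 closes onto the two carbons. N5-N1 drops to a single bond, and C6-C7 drops to a single bond. The drawn product holds a ring of five atoms.

How hard should that closure be? The forecaster pictured the azoxy unit as a three-atom dipole and judged it a poor one. It reasoned that delocalisation across the nitrogen-nitrogen-oxygen unit would be strong. The forecaster thought the ethyl-bearing N5 would pay energy to pyramidalise. The forecaster judged that unactivated ethylene would offer no especially favourable frontier orbital interaction. The forecaster expected a concerted closure clearly harder than one with a better dipole.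

How much energy should the ring release? The forecaster reasoned that two new single bonds would outweigh the lost carbon-carbon double bond and the weaker nitrogen-nitrogen bond component. It expected the two neighbouring heteroatom bonds of the ring to be weak. It thought the loss of the dipole's delocalisation would reduce the gain. The step should therefore release energy, though less than a better dipole would.

How high does the saddle point stand? Energies are given in electronic energy at ωB97M-V/def2-TZVP//B3LYP-D3(BJ)/def2-SVP in the gas phase, unless something else is named, and a barrier is counted from the separated molecules. The calculation arrives at a barrier in electronic energy above the separated molecules at ωB97M-V/def2-TZVP//B3LYP-D3(BJ)/def2-SVP in the gas phase that comes to 25.8 kcal/mol. The blind forecast of 27.0 kcal/mol for the barrier in electronic energy above the separated molecules at ωB97M-V/def2-TZVP//B3LYP-D3(BJ)/def2-SVP in the gas phase came out 1.2 kcal/mol too high, which counts as a hit.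

What lies past the saddle point? The closed ring `CCN1CCON1C` comes with a -18.4 kcal/mol reaction energy in electronic energy between the separate, relaxed molecules of the two sides at ωB97M-V/def2-TZVP//B3LYP-D3(BJ)/def2-SVP in the gas phase. The blind forecast of -27.0 kcal/mol for the reaction energy in electronic energy between the separate, relaxed molecules of the two sides at ωB97M-V/def2-TZVP//B3LYP-D3(BJ)/def2-SVP in the gas phase came out 8.6 kcal/mol too low.

Does the barrier keep its value at other levels? The barrier in electronic energy above the separated molecules in the gas phase, always with the saddle point and the minima on both sides as optimised at B3LYP-D3(BJ)/def2-SVP, comes to 21.0 kcal/mol at B3LYP-D3(BJ)/def2-SVP, 23.0 kcal/mol at PBE0-D3(BJ)/def2-TZVP, 24.1 kcal/mol at ωB97X-D/def2-SVP, 27.8 kcal/mol at ωB97X-D/def2-TZVP and 25.8 kcal/mol at ωB97M-V/def2-TZVP. Starting from the level that produced the geometries, going from B3LYP-D3(BJ)/def2-SVP to PBE0-D3(BJ)/def2-TZVP//B3LYP-D3(BJ)/def2-SVP, in electronic energy in the gas phase, raises the barrier, counted from the separated molecules, by 2.0 kcal/mol. The next comparison is this one: going from B3LYP-D3(BJ)/def2-SVP to ωB97X-D/def2-SVP//B3LYP-D3(BJ)/def2-SVP, in electronic energy in the gas phase, raises the barrier, counted from the separated molecules, by 3.1 kcal/mol. The series closes as follows: going from B3LYP-D3(BJ)/def2-SVP to ωB97X-D/def2-TZVP//B3LYP-D3(BJ)/def2-SVP, in electronic energy in the gas phase, raises the barrier, counted from the separated molecules, by 6.8 kcal/mol.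

What does a surrounding continuum do to the saddle point? For the first of two models of one solvent, going from the gas phase to a conductor-like polarizable continuum model of acetonitrile at B3LYP-D3(BJ)/def2-SVP, in electronic energy, raises the barrier, counted from the separated molecules, by 1.7 kcal/mol. The second model of that solvent stands beside it: going from the gas phase to the SMD (solvation model based on density) continuum model of acetonitrile at B3LYP-D3(BJ)/def2-SVP, in electronic energy, moves the barrier, counted from the separated molecules, by 0.6 kcal/mol, which counts as about the same. The other solvent comes next: going from the gas phase to a conductor-like polarizable continuum model of toluene at B3LYP-D3(BJ)/def2-SVP, in electronic energy, moves the barrier, counted from the separated molecules, by 1.0 kcal/mol, which counts as about the same, and going from the gas phase to the SMD (solvation model based on density) continuum model of toluene at B3LYP-D3(BJ)/def2-SVP, in electronic energy, moves the barrier, counted from the separated molecules, by 0.1 kcal/mol, which counts as about the same.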